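`Fc1ccccc1[C:9](=[O:8])/[CH:1]=[C:6](/C(F)(F)F)[O:4][SiH3:7]`

A fluorophenyl group sits on C9 and a trifluoromethyl group sits on C6 in the step `Fc1ccccc1[C:9](=[O:8])/[CH:1]=[C:6](/C(F)(F)F)[O:4][SiH3:7]>>Fc1ccccc1/[C:9]([O:8][SiH3:7])=[CH:1]/[C:6](C(F)(F)F)=[O:4]`. The fluorine atom of the fluorophenyl group stands ortho to the ring carbon joined to C9. Between C9 and C6 lies C1, which carries one hydrogen and no other group; neither C9 nor C6 carries a hydrogen. Si7 carries three hydrogens and no carbon group. In the reactant, O8 is a ketone oxygen doubly bonded to C9, and O4 is an ether oxygen that links C6 to Si7. In the product, O4 is the ketone oxygen, doubly bonded to the carbon that holds the trifluoromethyl group, and O8 links C9 to Si7. The step drawn here, read from left to right, is a 1,5-shift of a silyl group between the two oxygens of a silyl enol ether of a 1,3-dicarbonyl compound.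

The atoms O8, C9, C1, C6 and O4 form an open chain of five atoms with an oxygen at each end. Si7 is bound to one end of this chain in the reactant and to the other end in the product. O8-Si7 forms and O4-Si7 breaks, and Si7 is the one atom that changes its partner. The four bonds of the chain change as well. C9-C1 rises to a double bond, and C6-O4 rises to a double bond. O8-C9 drops to a single bond, and C1-C6 drops to a single bond. In the reactant the carbon-carbon double bond lies between C1 and C6; in the product it lies between C9 and C1. Each atom of the chain keeps its neighbours within the chain. The fluorophenyl group stays on C9, the trifluoromethyl group stays on C6, and the hydrogen stays on C1. None of these groups has a bond that changes in the drawn structures. Reactant and product are isomers with one carbon framework. In the reactant the silylated oxygen stands on the carbon with the trifluoromethyl group, and in the product it stands on the carbon with the fluorophenyl group. The ketone lies at the opposite end of the chain each time.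

How far a bond has come means the share that it has made of its change in Wiberg bond order between the path's two ends; energies are electronic, at B3LYP-D3(BJ)/def2-SVP, in the gas phase, counted from the minimum at the reactant end of the path. 6.1 kcal/mol is the barrier, +0.9 kcal/mol the reaction energy. The saddle point in numbers: O8-Si7 1.91 Å (bond order 0.46) and O4-Si7 1.90 Å (bond order 0.46). 50%: so far, on the mean, the two forming and breaking bonds have come at the saddle point; over 31 steps of the class, computed alike, the median is 50%, and the middle eight tenths run from 49% to 50%: this step lies at the upper edge of that span, within a point of its end. These steps split at their median reaction energy, +0.7 kcal/mol: the less uphill half has its saddle points at a median of 49%, the other half at 50%: within a point of each other: in this class the two halves do not part; this step is of the more uphill half. Beside two other classes computed alike, from the most downhill on, each with its median reaction energy and the median of how far the bonds have come at its saddle points: a 1,3-dipolar cycloaddition of a nitrile oxide to a thiocarbonyl group, 68 steps: -35.1 kcal/mol, 23%; a Chapman rearrangement, 132 steps: -18.7 kcal/mol, 46%; this step's class, 31 steps: +0.7 kcal/mol, 50%. Eight of ten or more of the steps of this step's class keep within one point of its median; allow for as much on a next step of the class. At the more reliable ωB97M-V/def2-TZVP the median reaction energy for the 1,3-dipolar cycloaddition of a nitrile oxide to a thiocarbonyl group would be about -45 kcal/mol in place of -35.1 kcal/mol.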